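Start with what sits on the reacting atoms. The reactant `[CH:6]1=[CH:3]C[C@H:2](c2ccncc2)[CH:5]=[CH:8]1` is a six-membered carbon ring that carries a pyridyl group. That group stands on C2, a saturated carbon which also holds the hydrogen H2. Next to C2 in one direction comes C5, then C8, C6 and C3, and these four carbons make up a conjugated diene as drawn. In the other direction an unlabelled methylene group links C2 to C3. In the product `[CH:8]1=[CH:6][CH2:3]C[C:2](c2ccncc2)=[CH:5]1` the hydrogen H2 has moved across. H2-C2 breaks and H2-C3 forms. C2-C5 rises to a double bond, C5-C8 drops to a single bond, C8-C6 rises to a double bond and C6-C3 drops to a single bond. The pyridyl group now sits on a double-bonded carbon at the end of the new diene, and C3 is the saturated one.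

What would one expect from the drawings alone? The forecaster pictured the hydrogen bridging the two ends of the five-carbon chain in a single passage, so no intermediate was expected. The forecaster reasoned that the new link between the pyridyl group and the diene would make the step release energy, and that this should pull the transition state toward the reactant side. It reasoned that the pyridyl ring should loosen the hold of C2 on its hydrogen, so the break of H2-C2 was expected to run slightly ahead of the making of H2-C3. The forecaster thought that the ring would keep the two end carbons near each other, and that the barrier should therefore stay away from the extreme.

Now to the computed path. Two conventions are needed: by bond order is meant the Wiberg bond order in the IAO basis, by charge the IAO charge, and energies are given in electronic energy at B3LYP-D3(BJ)/def2-SVP in the gas phase, unless something else is named, and a barrier is counted from the minimum at the reactant end of the path.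

Watch the hydrogen and its two carbon partners on the reactant side of the hill: at 24% of the stretch of the path in which the bonds change the electronic energy at B3LYP-D3(BJ)/def2-SVP in the gas phase is 24.7 kcal/mol above the minimum at the reactant end of the path, with H2-C3 at 1.86 Å (bond order 0.10), H2-C2 at 1.19 Å (0.78).

The top of the hill comes next. The climb comes out as a barrier of 38.6 kcal/mol in electronic energy above the minimum at the reactant end of the path at B3LYP-D3(BJ)/def2-SVP in the gas phase. On the same geometries the second method returns a barrier of 41.1 kcal/mol in electronic energy above the minimum at the reactant end of the path at ωB97M-V/def2-TZVP//B3LYP-D3(BJ)/def2-SVP in the gas phase. As to the height, the blind forecast of 35.0 kcal/mol for the barrier in electronic energy above the minimum at the reactant end of the path at B3LYP-D3(BJ)/def2-SVP in the gas phase was 3.6 kcal/mol too low.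

Where along the bond changes does that top sit? The transition state lies at 52% of the stretch of the path in which the bonds change. The blind forecast that the transition state would be early does not hold: judged by how far the bond changes have come, the transition state is central.

On the product side the same two distances to H2 are again the thing to look at: at 77% of the stretch of the path in which the bonds change the electronic energy at B3LYP-D3(BJ)/def2-SVP in the gas phase is 26.1 kcal/mol above the minimum at the reactant end of the path, with H2-C3 at 1.25 Å (bond order 0.75), H2-C2 at 1.79 Å (0.13).

That leaves the sequence of the two bonds to hydrogen. For the bond that goes, H2-C2 reaches half of its change at 51% of the stretch of the path in which the bonds change; for the bond that comes, H2-C3 reaches half of its change at 55% of that stretch. On the matter of sequence, the blind forecast that H2-C2 would change before H2-C3 along the path stays open: the calculation does not settle it.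

Regarding the shape of the whole profile, the forecast that the path would run in one stage holds: the path has a single stage.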